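`CC(C)O[C:5]1=[C:3](C)[CH2:9][S@:7](=O)[O:6][CH2:2]1`

I start with the ring and its groups. C5 carries the isopropoxy group and C3 carries a methyl group, and these two carbons share the ring's double bond. C9 is a methylene between C3 and S7. C2 is a methylene between C5 and O6. S7 also bears a second oxygen, doubly bonded, outside the ring. Six atoms make up this ring.

Now I write the step down: `CC(C)O[C:5]1=[C:3](C)[CH2:9][S@:7](=O)[O:6][CH2:2]1>>CC(C)O[C:5]([C:3](C)=[CH2:9])=[CH2:2].O=[S:7]=[O:6]`. The step drawn here, read from left to right, is a retro-hetero-Diels-Alder loss of sulfur dioxide from a sultine to a diene. I count what has to change. Two bonds break, C9-S7 and C2-O6. C9-C3 rises to a double bond, C5-C2 rises to a double bond, and C3-C5 drops to a single bond. O6-S7 gains double-bond character. At the transition state the reacting atoms form a ring of six atoms, and its shape is endo.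

The questions are open. How high is the barrier of this one saddle point? Does that height stay put when I change the kind of energy? Does it stay put when I change the level on the same geometries? And where does the step end in energy?

I fix the ground rules: here the level is ωB97M-V/def2-TZVP//B3LYP-D3(BJ)/def2-SVP in the gas phase, energies are told in electronic energy and a barrier is measured from the reactant at its lowest located minimum, save where something else is named. The calculation gives a 22.5 kcal/mol barrier above the reactant at its lowest located minimum, in electronic energy at ωB97M-V/def2-TZVP//B3LYP-D3(BJ)/def2-SVP in the gas phase.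

Now the kinds of energy, one at a time. Zero-point energy comes next, and with it I have a 20.8 kcal/mol barrier above the reactant at its lowest located minimum, in electronic energy with zero-point energy at ωB97M-V/def2-TZVP//B3LYP-D3(BJ)/def2-SVP in the gas phase. The enthalpy of activation is the enthalpy of the saddle point minus the enthalpy of the reactant. For enthalpy I write down a 20.9 kcal/mol barrier above the reactant at its lowest located minimum, in enthalpy at ωB97M-V/def2-TZVP//B3LYP-D3(BJ)/def2-SVP in the gas phase. Free energy with harmonic modes comes out as a 20.9 kcal/mol barrier above the reactant at its lowest located minimum, in free energy (harmonic, 1 atm) at ωB97M-V/def2-TZVP//B3LYP-D3(BJ)/def2-SVP in the gas phase. Treating the low modes after Grimme, I note a 20.7 kcal/mol barrier above the reactant at its lowest located minimum, in free energy (low modes after Grimme, 1 atm) at ωB97M-V/def2-TZVP//B3LYP-D3(BJ)/def2-SVP in the gas phase. Then the standard state. With harmonic modes I record a 20.9 kcal/mol barrier above the reactant at its lowest located minimum, in free energy (harmonic, 1 M) at ωB97M-V/def2-TZVP//B3LYP-D3(BJ)/def2-SVP in the gas phase. With the low modes after Grimme I close this line on a 20.7 kcal/mol barrier above the reactant at its lowest located minimum, in free energy (low modes after Grimme, 1 M) at ωB97M-V/def2-TZVP//B3LYP-D3(BJ)/def2-SVP in the gas phase.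

Now I hold the geometries fixed and change the level. With the saddle point and the minima on both sides kept as optimised at B3LYP-D3(BJ)/def2-SVP, the barrier in electronic energy above the reactant at its lowest located minimum in the gas phase comes to 17.6 kcal/mol at B3LYP-D3(BJ)/def2-SVP, 14.3 kcal/mol at B3LYP-D3(BJ)/def2-TZVP, 24.3 kcal/mol at M06-2X/6-311+G(d,p), 19.4 kcal/mol at PBE0-D3(BJ)/def2-TZVP and 22.5 kcal/mol at ωB97M-V/def2-TZVP. I set each one against the level of the geometry, one by one. Set against B3LYP-D3(BJ)/def2-SVP, B3LYP-D3(BJ)/def2-TZVP//B3LYP-D3(BJ)/def2-SVP lowers the barrier, counted from the reactant at its lowest located minimum, by 3.3 kcal/mol; both barriers are in electronic energy in the gas phase. Next, set against B3LYP-D3(BJ)/def2-SVP, M06-2X/6-311+G(d,p)//B3LYP-D3(BJ)/def2-SVP raises the barrier, counted from the reactant at its lowest located minimum, by 6.7 kcal/mol; both barriers are in electronic energy in the gas phase. Then, set against B3LYP-D3(BJ)/def2-SVP, PBE0-D3(BJ)/def2-TZVP//B3LYP-D3(BJ)/def2-SVP raises the barrier, counted from the reactant at its lowest located minimum, by 1.8 kcal/mol; both barriers are in electronic energy in the gas phase.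

Where does the step lead? The step gives a 3.9 kcal/mol reaction energy between the minima at the two ends of the path, in electronic energy at B3LYP-D3(BJ)/def2-SVP in the gas phase. The path shows a 1.5 kcal/mol reaction energy between the minima at the two ends of the path, in electronic energy at ωB97M-V/def2-TZVP//B3LYP-D3(BJ)/def2-SVP in the gas phase.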